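At the reactant end of the path stand two molecules, and the drawings are the place to start. One is `Clc1cccc([N:6]=[N+:1]=[N-:8])c1`: a benzene ring with a chlorine on it and a chain of three nitrogens, N6 on the ring, N1 in the middle and N8 at the tip. The formal charges in that chain sit on N1, plus, and on N8, minus. The other is `C[C:7]([N+](=O)[O-])=[CH2:3]`, whose double bond joins C7 and C3. C7 carries a methyl group and a nitro group; C3 is a methylene end. The reaction as drawn is `Clc1cccc([N:6]=[N+:1]=[N-:8])c1.C[C:7]([N+](=O)[O-])=[CH2:3]>>C[C@:7]1([N+](=O)[O-])[N:6](c2cccc(Cl)c2)[N:1]=[N:8][CH2:3]1`.

The step drawn here, read from left to right, is a 1,3-dipolar cycloaddition of an azide to an alkene.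

The product, `C[C@@:7]1([N+](=O)[O-])[CH2:3][N:8]=[N:1][N:6]1c1cccc(Cl)c1`, holds a five-membered ring. Its members are N6, N1, N8, C3 and C7, in that order around the ring. Two bonds form, N6-C7 and N8-C3. C7-C3 drops to a single bond, and N6-N1 drops to a single bond too. The aryl ring stays on N6, and C7 keeps both its methyl group and its nitro group, so C7 ends up with four non-hydrogen neighbours. C3 keeps its two hydrogens.

Those are the structures; now for the path. What follows is electronic energy at B3LYP-D3(BJ)/def2-SVP in the gas phase wherever nothing else is named, with each barrier counted from the complex of the two partners. By bond order is meant the Wiberg bond order in the IAO basis, by charge the IAO charge. The two bonds to watch are N6-C7 and N8-C3, so take the distances between those atom pairs.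

25% into the stretch of the path in which the bonds change, the electronic energy at B3LYP-D3(BJ)/def2-SVP in the gas phase stands at 17.0 kcal/mol above the complex of the two partners; N6-C7 is 2.36 Å long (bond order 0.13), N8-C3 is 2.24 Å long (0.20).

Where on the path does the transition state lie? The transition state comes at 44% of the stretch of the path in which the bonds change. Judged by how far the bond changes have come at the transition state, 37% on average (under 40% early, over 60% late), the transition state is early; the per cent of the stretch says where it lies on the way, which is another measure. The path runs in one stage.

How high does it stand? The calculation puts the climb at a barrier in electronic energy above the complex of the two partners at B3LYP-D3(BJ)/def2-SVP in the gas phase that comes to 20.5 kcal/mol. Beside it stands a barrier in electronic energy above the complex of the two partners at ωB97M-V/def2-TZVP//B3LYP-D3(BJ)/def2-SVP in the gas phase that comes to 24.8 kcal/mol.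

Back to N6, C7, N8 and C3 for one more look along the path.

75% into the stretch of the path in which the bonds change, the electronic energy at B3LYP-D3(BJ)/def2-SVP in the gas phase stands at 7.8 kcal/mol above the complex of the two partners; N6-C7 is 1.90 Å long (bond order 0.63), N8-C3 is 1.60 Å long (0.88). At 75% of that stretch the path is not yet at its end: the energy there lies 24.8 kcal/mol above the minimum at the product end of the path. The step comes out with a reaction energy in electronic energy between the minima at the two ends of the path at B3LYP-D3(BJ)/def2-SVP in the gas phase that comes to -17.0 kcal/mol.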